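On the alkyne `C[C:7]#[C:2]C=O`, C7 bears a methyl group and C2 an aldehyde group; in the sulfine `[CH2:3]=[S+:6][O-:8]`, C3 is a methylene end with two hydrogens, S6 carries a formal positive charge and O8 a formal negative charge. The step as drawn is `[CH2:3]=[S+:6][O-:8].C[C:7]#[C:2]C=O>>C[C:7]1=[C:2](C=O)[CH2:3][S:6][O:8]1`. As drawn, from left to right, this step is a 1,3-dipolar cycloaddition of a sulfine (a thiocarbonyl oxide) to an alkyne. The two ends of the sulfine, C3 and O8, are the atoms that take up new bonds to the alkyne. C3 is joined to C2, the carbon bearing the aldehyde group, in the new carbon-carbon bond C3-C2. O8 is joined to C7, the carbon bearing the methyl group, in the new carbon-oxygen bond O8-C7. The double bond C3-S6 of the sulfine drops to a single bond. C2-C7, triple in the alkyne, drops to a double bond. The product `C[C:7]1=[C:2](C=O)[CH2:3][S:6][O:8]1` is one molecule with a five-membered ring made up of C2, C3, S6, O8 and C7, and the formal charges on S6 and O8 are gone from its drawing. The class is one in which two molecules become one; the level is B3LYP-D3(BJ)/def2-SVP in the gas phase, for geometries and harmonic frequencies too; each reaction energy is the difference between the separate, relaxed molecules of the two sides: what the product side has, less what the reactant side has; 298.15 K, every species an ideal gas at 1 atm. This step has an electronic reaction energy of -74.1 kcal/mol; in free energy it stands at -55.5 kcal/mol: a correction of +18.6 kcal/mol. Two molecules end as one, so free motion has turned into vibration: the entropy term alone comes to +15.0 kcal/mol; the remaining +3.6 kcal/mol of the correction comes from zero-point energy and thermal enthalpy. Whatever the class, over 22,021 computed steps in which two molecules become one, the largest with 28 non-hydrogen atoms, the median of the corrections is +18.1 kcal/mol and four in five fall between +16.1 kcal/mol and +19.7 kcal/mol; so a step of no known class is estimated by its electronic reaction energy plus 18.1 kcal/mol, with 2.0 kcal/mol as the margin. That margin comes from the classes counted, most of them cycloadditions, and does not hold for every class: many steps that join two molecules add only about 15 kcal/mol. Among 679 counted steps of this class the median correction is +17.8 kcal/mol; +16.3 kcal/mol to +19.2 kcal/mol holds four in five; this step's own correction lies inside that range. The finer rule puts the reaction energy in free energy of a further step of the class at its electronic reaction energy plus 17.8 kcal/mol, margin 1.5 kcal/mol, that range's farthest reach from its median; both margins are on the correction between the two kinds of energy, neither on the level's own error. The coarser rule, worked on this step, gives -56.0 kcal/mol where the calculation has -55.5 kcal/mol: 0.5 kcal/mol apart, inside the coarser rule's margin of 2.0 kcal/mol. The class's rule, worked likewise: -74.1 kcal/mol plus 17.8 kcal/mol gives -56.3 kcal/mol, 0.8 kcal/mol from the computed -55.5 kcal/mol, inside the class's margin of 1.5 kcal/mol; of the two the rule by the count of molecules lands nearer. The def2-SVP basis is too small for the bonds of oxidised sulfur. B3LYP-D3(BJ)/def2-SVP puts this step's electronic reaction energy too low: on the same geometries ωB97M-V/def2-TZVP gives -60.9 kcal/mol.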